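Three bonds have to change in `CC(C)[S@:2](=[O:1])[S:3][CH2:8]c1ccc(Cl)cc1>>CC(C)[S:2][OH:1].Clc1ccc([CH:8]=[S:3])cc1`: H8-O1 forms, H8-C8 breaks and S3-S2 breaks. The reactant `CC(C)[S@:2](=[O:1])[S:3][CH2:8]c1ccc(Cl)cc1` has an isopropyl group on S2, which is double-bonded to O1 and joined through S3 to C8; C8 bears the chlorinated benzene ring and H8. Read from the two sides, a hydrogen passes from carbon to oxygen and the sulfur-sulfur link is cut. On the product side, C8-S3 rises to a double bond in `[S:3]=[CH:8]c1ccc(Cl)cc1` and S2-O1 drops to a single bond in `CC(C)[S:2][OH:1]`, where O1 bears the former H8 and S2 keeps the isopropyl group. The step drawn here, read from left to right, is a syn elimination of a thiosulfinate over five centres, giving a thiocarbonyl compound and a sulfenic acid. At the saddle point the reacting atoms form a ring of five atoms: H8, O1, S2, S3 and C8.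

That saddle point and the minima on both sides were optimised at one level, B3LYP-D3(BJ)/def2-SVP, and each further level named below is a single point on those geometries. How high is the barrier, and how far does the number differ from one level to the next when the structures stay as they are? What does each level give for the energy between the two sides? For the energies that come now, the level is B3LYP-D3(BJ)/def2-SVP in the gas phase, the energies are given in electronic energy and a barrier is counted from the reactant at its lowest located minimum, unless something else is named.

The first single point replaces the basis set alone and leaves the name of the density functional as it was: from B3LYP-D3(BJ)/def2-SVP to B3LYP-D3(BJ)/def2-TZVP//B3LYP-D3(BJ)/def2-SVP the barrier, counted from the reactant at its lowest located minimum, rises by 7.5 kcal/mol; both barriers are in electronic energy in the gas phase. A second single point carries a different density functional and a different basis set: from B3LYP-D3(BJ)/def2-SVP to M06-2X/6-311+G(d,p)//B3LYP-D3(BJ)/def2-SVP the barrier, counted from the reactant at its lowest located minimum, rises by 4.8 kcal/mol; both barriers are in electronic energy in the gas phase. The third pairs another density functional with the basis set of the first: from B3LYP-D3(BJ)/def2-SVP to ωB97X-D/def2-TZVP//B3LYP-D3(BJ)/def2-SVP the barrier, counted from the reactant at its lowest located minimum, rises by 11.4 kcal/mol; both barriers are in electronic energy in the gas phase.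

What of the barriers themselves, in the same order of levels? Set side by side, keeping the structures of the saddle point and of the minima on both sides as B3LYP-D3(BJ)/def2-SVP gave them, the barrier in electronic energy above the reactant at its lowest located minimum in the gas phase is 15.5 kcal/mol at B3LYP-D3(BJ)/def2-SVP, 23.0 kcal/mol at B3LYP-D3(BJ)/def2-TZVP, 20.3 kcal/mol at M06-2X/6-311+G(d,p) and 26.9 kcal/mol at ωB97X-D/def2-TZVP.

Now the other end of the path. The products `CC(C)SO` and `S=Cc1ccc(Cl)cc1` stand as two separate molecules against the one molecule `CC(C)[S@](=O)SCc1ccc(Cl)cc1`, and the energy between these two sides can be taken at the same four levels. What does each level give? The starting point is a 14.3 kcal/mol reaction energy between the separate, relaxed molecules of the two sides, in electronic energy at B3LYP-D3(BJ)/def2-SVP in the gas phase. With the basis set replaced, the step has a 21.3 kcal/mol reaction energy between the separate, relaxed molecules of the two sides, in electronic energy at B3LYP-D3(BJ)/def2-TZVP//B3LYP-D3(BJ)/def2-SVP in the gas phase. For the second single point the figure is a 10.3 kcal/mol reaction energy between the separate, relaxed molecules of the two sides, in electronic energy at M06-2X/6-311+G(d,p)//B3LYP-D3(BJ)/def2-SVP in the gas phase. The third single point has a 20.7 kcal/mol reaction energy between the separate, relaxed molecules of the two sides, in electronic energy at ωB97X-D/def2-TZVP//B3LYP-D3(BJ)/def2-SVP in the gas phase.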